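What do the atoms of the heterocycle carry in `O=[c:7]1[o:9][c:2](-c2ccc(C3CCCC3)cc2)[n:3][s:5]1`? C2 bears an aryl group: a benzene ring with a cyclopentyl group para to C2. C7 bears an exocyclic carbonyl oxygen, which has no label. O9, N3 and S5 bear no substituent at all.

How is the heterocycle built? It is a five-membered ring of two carbons, one oxygen, one nitrogen and one sulfur. Going round from C7, the ring runs to O9, then C2, then N3, then S5, and closes back on C7. C7 thus stands between O9 and S5, and C2 stands between O9 and N3. With the bonds written out, C2-N3 is the double bond of the ring, and the carbonyl group at C7 lies outside it.

What does the step make of this ring? The whole step, with its labels, is `O=[c:7]1[o:9][c:2](-c2ccc(C3CCCC3)cc2)[n:3][s:5]1>>O=[C:7]=[O:9].c1cc([C:2]#[N+:3][S-:5])ccc1C1CCCC1`.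

The step drawn here, read from left to right, is a loss of carbon dioxide from a 1,3,4-oxathiazol-2-one to a nitrile sulfide.

Which bonds change? Two bonds break, C2-O9 and S5-C7, and both belong to the ring. They lie on either side of the O9-C7 unit, so that unit comes away with the exocyclic oxygen still on C7. No new bond forms between separate atoms. C7-O9 rises to a double bond, and the fragment that leaves, `O=[C:7]=[O:9]`, consists of C7, O9 and the exocyclic oxygen.

What remains of the ring? Three ring atoms stay joined in a chain, S5 to N3 to C2, in `[S-:5][N+:3]#[C:2]c1ccc(C2CCCC2)cc1`. The aryl group stays on C2, and none of its bonds, nor any bond of the cyclopentyl group, is among those that change. C2 and N3 are drawn with a triple bond in this product, and N3 bears a formal positive charge. S5 is now the end of the chain, bonded to N3 alone, and bears a formal negative charge. The formal charges of the product cancel, as the reactant drawn has none.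

A bond's progress is the share made of its change in Wiberg bond order from end to end of the path; the energies, electronic, in the gas phase, at B3LYP-D3(BJ)/def2-SVP, count from the minimum at the reactant end of the path.

This step's barrier is 33.4 kcal/mol and its reaction energy +8.4 kcal/mol.

At the saddle point C2-O9 measures 2.05 Å (bond order 0.27) and S5-C7 measures 2.19 Å (bond order 0.53).

On the mean the two breaking bonds have come 62% of their way at the saddle point; the 44 steps of its class computed alike show a median of 62%, eight of ten between 61% and 63%: this step lies at that median.

Of these steps the half with a reaction energy of +8.6 kcal/mol or under has its saddle points at a median of 62%, the other half at 62%: within a point of each other: in this class the two halves do not part; this step is of the less uphill half.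

Three classes computed alike, in the order of their median reaction energies, each with that median and with the median of how far the bonds have come at its saddle points: 223 steps of the kind a 1,3-dipolar cycloaddition of a nitrone to an alkyne: -43.3 kcal/mol, 31%; 434 steps of the kind a 1,3-dipolar cycloaddition of an azide to an alkene: -21.0 kcal/mol, 35%; this step's own class, 44 steps: +8.6 kcal/mol, 62%.

Over the steps of this step's class the bond in C2-O9's place is the further along at the saddle point in 100 of every 100, the one in S5-C7's place in 0; in 0 the two are level or no call can be made; in this step C2-O9 is the further along.

Eight of ten or more of the steps of this step's class keep within one point of its median; allow for as much on a next step of the class. On the same geometries the more reliable ωB97M-V/def2-TZVP gives this step a barrier of 40.9 kcal/mol. ωB97M-V/def2-TZVP also gives this step a reaction energy of +17.1 kcal/mol, though it may overshoot there. At ωB97M-V/def2-TZVP the median reaction energy for this step's class would be about +18 kcal/mol in place of +8.6 kcal/mol.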